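`c1csc([C:7]#[N+:8][O-:6])c1.C[C:3](c1ncco1)=[S:2]`

Note to self, ring to begin with: C7, N8, O6, C3 and S2, five atoms, and the bonds to watch run around them. The whole step as drawn is `c1csc([C:7]#[N+:8][O-:6])c1.C[C:3](c1ncco1)=[S:2]>>C[C@@:3]1(c2ncco2)[O:6][N:8]=[C:7](c2cccs2)[S:2]1`. The step drawn here, read from left to right, is a 1,3-dipolar cycloaddition of a nitrile oxide to a thiocarbonyl group.

On the left, `[O-:6][N+:8]#[C:7]c1cccs1` holds the chain C7, N8, O6: C7 is triply bonded to N8, N8 carries the formal plus, O6 the formal minus, and C7 also bears the thiophene ring. Its partner `C[C:3](=[S:2])c1ncco1` has C3 doubly bonded to S2, with a methyl group and an oxazole ring on C3. On the right, `C[C@@:3]1(c2ncco2)[O:6][N:8]=[C:7](c2cccs2)[S:2]1` closes the ring C3, O6, N8, C7, S2 and back to C3, with the formal charges gone and C3 now a stereocentre carrying O6, S2, the methyl group and the oxazole ring. Two bonds form: C7-S2 and O6-C3. S2-C3 drops to a single bond. C7-N8 is drawn triple on the left and double on the right. O6 stays bonded to N8 in the drawing, and S2 stays bonded to C3.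

Two things to track along the path: where the transition state sits, and how the two new bonds are timed against each other. Conventions for these notes: unless something else is named, barriers are counted from the complex of the two partners and given in electronic energy, in the gas phase, at B3LYP-D3(BJ)/def2-SVP. By bond order is meant the Wiberg bond order in the IAO basis. The path runs in one stage.

Where does the transition state lie? The transition state comes at 35% of the stretch of the path in which the bonds change. Look at the two forming bonds, C7-S2 and O6-C3, at that saddle point. 35% of the way along the stretch of the path in which the bonds change, the electronic energy at B3LYP-D3(BJ)/def2-SVP in the gas phase lies 10.6 kcal/mol above the complex of the two partners; C7-S2 measures 2.37 Å (bond order 0.31), O6-C3 measures 2.41 Å (0.18). The climb comes out as a barrier of 10.6 kcal/mol in electronic energy above the complex of the two partners at B3LYP-D3(BJ)/def2-SVP in the gas phase, and beside it stands a barrier of 11.8 kcal/mol in electronic energy above the complex of the two partners at ωB97M-V/def2-TZVP//B3LYP-D3(BJ)/def2-SVP in the gas phase.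

How far have the two forming bonds come at that point? Early or late is judged here by the bond orders: on average the two forming bonds have come 25% of their way at the transition state (early under 40%, late over 60%), which makes it early; the place on the way, in per cent of the stretch, is a second measure.

Do C7-S2 and O6-C3 change together or one after the other? Along the path O6-C3 lags behind C7-S2. C7-S2 is half changed at 47% of the stretch of the path in which the bonds change; O6-C3 is half changed at 66% of that stretch.

Now C7-S2 and O6-C3 once more. 99% of the way along the stretch of the path in which the bonds change, the electronic energy at B3LYP-D3(BJ)/def2-SVP in the gas phase lies 18.9 kcal/mol below the complex of the two partners; C7-S2 measures 1.83 Å (bond order 0.98), O6-C3 measures 1.53 Å (0.84). At 99% of that stretch the path is not yet at its end: the energy there lies 4.8 kcal/mol above the minimum at the product end of the path. The calculation gives a reaction energy of -23.7 kcal/mol in electronic energy between the minima at the two ends of the path at B3LYP-D3(BJ)/def2-SVP in the gas phase. For steps much like this one the more reliable ωB97M-V/def2-TZVP puts the reaction energy about 12 kcal/mol lower than B3LYP-D3(BJ)/def2-SVP does, which would make it about -36 kcal/mol for this step.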